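`C[CH:2]=[N+:6]=[N-:5].COc1ccccc1C[C:7]#[CH:8]`

I start with the ring. Five atoms make it: C2, N6, N5, C7 and C8. Here is the step with those labels: `C[CH:2]=[N+:6]=[N-:5].COc1ccccc1C[C:7]#[CH:8]>>COc1ccccc1C[C:7]1=[CH:8][C@H:2](C)[N:6]=[N:5]1`.

I read the left side. C2, N6 and N5 stand in a chain. C2 carries a methyl group and one hydrogen. C2 is double-bonded to N6, and N6 is double-bonded to N5. N6 has a formal positive charge. N5 has a formal negative charge. The other partner holds C7 and C8 in a triple bond at the end of its chain. C8 has one hydrogen. C7 has a methylene group, and that group leads to a benzene ring. The ring has a methoxy group on the neighbouring ring carbon.

The step drawn here, read from left to right, is a 1,3-dipolar cycloaddition of a diazo compound to an alkyne.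

Now I count what the drawing demands. The ring needs two new bonds. C2-C8 forms. N5-C7 forms. Then I compare the two sides. C2-N6 drops to a single bond. C8-C7 is triple on the left and double on the right. N5 and N6 are drawn doubly bonded on both sides, and on the right neither has a formal charge. C2 now holds its hydrogen, its methyl group, C8 and N6.

That is all the drawing tells me. I want numbers next, so I fix my terms. Here the level is B3LYP-D3(BJ)/def2-SVP in the gas phase, energies are told in electronic energy and a barrier is measured from the complex of the two partners, save where something else is named. The bond orders are of Wiberg's kind, in the IAO basis.

I watch C2 with C8, then N5 with C7. In the calculation, at 25% of the stretch of the path in which the bonds change, the electronic energy at B3LYP-D3(BJ)/def2-SVP in the gas phase is 18.0 kcal/mol above the complex of the two partners, with C2-C8 at 2.29 Å (bond order 0.24), N5-C7 at 2.43 Å (0.18).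

Where does the transition state lie? 28% of the stretch of the path in which the bonds change lies before the transition state.

How far have the forming bonds changed there, by bond order? The two forming bonds have made 25% of their change in bond order at the transition state, on average: by that measure (under 40% early, over 60% late) it is early; where it lies on the way, in per cent of the stretch, is another measure.

How high is that saddle point? The calculation finds a barrier that comes to 18.3 kcal/mol above the complex of the two partners, in electronic energy at B3LYP-D3(BJ)/def2-SVP in the gas phase. Beside it stands a barrier that comes to 20.1 kcal/mol above the complex of the two partners, in electronic energy at ωB97M-V/def2-TZVP//B3LYP-D3(BJ)/def2-SVP in the gas phase.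

I note the shape of the whole profile and move on. The path has a single stage.

Beyond the transition state I return to the same atoms, C2 with C8, then N5 with C7. On the computed path, at 75% of the stretch of the path in which the bonds change, the electronic energy at B3LYP-D3(BJ)/def2-SVP in the gas phase is 17.4 kcal/mol below the complex of the two partners, with C2-C8 at 1.66 Å (bond order 0.91), N5-C7 at 1.92 Å (0.74). The path goes on beyond the point at 75% of that stretch: the energy there is still 34.0 kcal/mol above the minimum at the product end of the path. The calculation assigns the step a -51.4 kcal/mol reaction energy between the minima at the two ends of the path, in electronic energy at B3LYP-D3(BJ)/def2-SVP in the gas phase.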